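`[Au+:2]<-1(<-[P:3](C2CCCCC2)(c2c(cccc2)-c2c(cccc2OC)OC)C2CCCCC2)<-[C:1](#[C:4]1C)c1cc(ccc1[NH2:5])C(/C=C/c1sc(cc1)Br)=O`

A phosphine at P3 and an alkyne at C1 and C4 sit next to the metal. I write out the step: `[Au+:2]<-1(<-[P:3](C2CCCCC2)(c2c(cccc2)-c2c(cccc2OC)OC)C2CCCCC2)<-[C:1](#[C:4]1C)c1cc(ccc1[NH2:5])C(/C=C/c1sc(cc1)Br)=O>>[Au:2]([C:1]1c2cc(ccc2[NH2+:5][C:4]=1C)C(/C=C/c1sc(cc1)Br)=O)<-[P:3](C1CCCCC1)(c1ccccc1-c1c(OC)cccc1OC)C1CCCCC1`. Au2 holds the alkyne side-on. At the start Au2 bears a dimethoxybiphenylyl dicyclohexylphosphine. Behind structures and energies stands OrbMol v2 (a neural network potential). I look along the chain now. C4 carries a methyl group. C1 carries an aryl ring. N5 is an amino group on the ring carbon beside that link. The same ring carries an enone chain ending in a bromothiophene. What happens here is the closure of a five-membered ring by a neighbouring heteroatom on a gold-bound alkyne. As drawn, C4-N5 forms while Au2-C4 breaks.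

The forecaster had the structures, the type of step, the method and a remark on the start, and no number. The forecaster took the electron-rich phosphine as a donor that tempered the cationic gold while leaving it able to activate the alkyne, and it judged that the biphenylyl wing shielded the metal without reaching the ring closure. It saw the main cost in the bend the alkyne had to take for N5 to reach C4 in an endo closure. It also rated the amine a weak nucleophile, as the acyl group para to N5 drew electrons away through the ring. The aryl ring on C1 seemed to polarise the bound alkyne unhelpfully, while the methyl on C4 hindered a little and helped carry positive charge. With nothing around the forming ammonium centre to stabilise it, the forecaster judged the closure uphill or only mildly favourable. From that it expected a fairly late saddle point and a moderate barrier. There it pictured the new bond from N5 to C4 well into the bonding range yet unfinished, with the metal sliding toward a one-point hold on C1.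

Now I turn to the calculation. OrbMol v2 was fitted to ωB97M-V/def2-TZVPD, and a small network taught at that level on like steps corrected its electronic energies. The whole is a cation with one charge, treated without a counterion. The scale is gas-phase electronic energy, from the starting minimum, except where stated. The closure needs a climb of 17.9 kcal/mol in electronic energy to the saddle point and an activation barrier of 17.7 kcal/mol in free energy (298 K, one atmosphere, Grimme's treatment of low modes). One starting conformer stands behind the barrier. The electronic energies hold no zero-point energy. The correction enters the electronic energy only, and the thermal terms are the potential's own. I hold that against the forecast. For the barrier in electronic energy the guess came to 16.0 kcal/mol, 1.9 kcal/mol too low. Next I check the end of the step. The end lies at 0.7 kcal/mol in electronic energy against the start, which counts as level. The free energy of the step at 298 K comes to 4.3 kcal/mol. This is a single step of the cycle, from a complex taken as already formed. Now the bonds, and I take the new one first. C4-N5 is 2.26 Å at the saddle and 1.53 Å in the product form. The guess for C4-N5 at the saddle, 1.95 Å, proved 0.31 Å too short. Then I follow the gold as it leaves its old partner. Au2-C4 runs from 2.29 Å through 2.85 Å at the transition state to 3.09 Å. For Au2-C4 in the transition structure the forecast was 2.70 Å, 0.15 Å too short. I still have the rest of the frame to read. In the reactant form Au2-C1 is 2.28 Å, at the transition state 2.11 Å, in the product form 2.06 Å. C1-C4 passes from 1.23 Å through 1.26 Å at the transition state to 1.33 Å. In the reactant form the angle Au2-C1-C4 is 75°, at the saddle point 114°, in the product form 130°. I finish at the phosphorus. At the saddle point the angle P3-Au2-C1 is 170°, in the product form 174°. Au2-P3 reads 2.30 Å in the transition state, against 2.31 Å in the reactant form and 2.32 Å in the product form.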